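Notes to self on a carbon shift, forecast against calculation. The forecaster saw the two drawn structures, the list of bonds that change, the method and the medium, and what was being asked. It saw nothing numerical from the calculation: no energy, no length, no bond order.

The step itself is `[H]/N=[CH:4]\[CH:8](C)/[C:3](O)=[N:9]\O>>[H]/N=[CH:4]\[N:9](O)/[C:3](O)=[CH:8]\C`. In the reactant `[H]/N=[CH:4]\[CH:8](C)/[C:3](O)=[N:9]\O`, C8 is a saturated carbon bearing a hydrogen, a methyl group, the imine carbon C4 and C3. C3 carries a hydroxyl group and is drawn with a double bond to N9, and N9 carries a hydroxyl group of its own. In the product `[H]/N=[CH:4]\[N:9](O)/[C:3](O)=[CH:8]\C`, C4 is bonded to N9 in place of C8. Reading the two drawings side by side: N9-C4 forms, C4-C8 breaks, C3-C8 rises to a double bond, and N9-C3 drops to a single bond. The reacting atoms C4, C8, C3 and N9 make a ring of four atoms at the transition state. The product side is one molecule, and there is no outside reagent.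

Now the forecast. The forecaster reasoned that a shift of this kind should be electronically demanding, since the migrating carbon would have to keep partial bonds to both of its partners at once while the pi bond changes place. It thought that the migrating carbon could bridge with its own pi system, and that the hydroxyl group on C3 and the lone pair on N9 would steady any charge building on the framework. The forecaster judged that the hydroxyl group on N9 would give not much help. The barrier was expected to be high all the same. For the geometry, the forecaster pictured C4 placed roughly symmetrically over the three-atom unit. The two partial bonds should then be of similar length, with the one to nitrogen expected somewhat shorter because the forecaster thought of nitrogen as the smaller atom. Breaking and making were expected to be comparably advanced and the energy change small, so the forecaster concluded that the transition state should be central.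

Then the calculation, geometry to begin with. The saddle point shows 2.10 Å for N9-C4 and 2.32 Å for C4-C8 at the transition state. A note on definitions for what comes next: the charges are IAO charges and the bond orders are of Wiberg's kind, in the IAO basis, at B3LYP-D3(BJ)/def2-SVP on the data set's geometries. The calculation gives N9-C4 with a bond order of 0.28 at the transition state and C4-C8 with a bond order of 0.22. The two framework bonds come out as C3-C8 with a bond order of 1.31 and N9-C3 with a bond order of 1.16. On how far each has come: N9-C4 stands at 25% of its change in bond order, and C4-C8 stands at 78% of its change in bond order. On the two side by side: at the transition state, C4-C8 is further along than N9-C4. Breaking and making are thus less evenly advanced than the forecaster expected. As an average, the two forming and breaking bonds have made 52% of their change in bond order on average at the transition state, and the calculation gives a synchronicity of 0.48 at the transition state. The charges it gives are 0.14 e on C4 at the transition state, -0.23 e on C8 and -0.28 e on N9.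

For the energies, a convention: energies are given in electronic energy at B3LYP-D3/TZVP in the gas phase, unless something else is named, and a barrier is counted from the reactant as the data set optimised it on its own. The saddle point and the energies, at B3LYP-D3/TZVP, come from the RGD1 data set, which assigned the saddle point to this reaction with a trained classifier and reports no path followed from it at a DFT level; ours, on the data set's geometries, are the bond orders and charges, at B3LYP-D3(BJ)/def2-SVP. The calculation gives a 72.2 kcal/mol barrier in electronic energy at B3LYP-D3/TZVP in the gas phase (above the reactant as the data set optimised it on its own). Between the two sides it gives a reaction energy of 11.9 kcal/mol in electronic energy at B3LYP-D3/TZVP in the gas phase (between the molecules of the two sides, each as the data set optimised it on its own). For the way back it gives a reverse barrier in electronic energy at B3LYP-D3/TZVP in the gas phase (above the product as the data set optimised it on its own) that comes to 60.2 kcal/mol.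

The verdicts, item by item. On the barrier: the blind forecast of 48.0 kcal/mol for the barrier in electronic energy at B3LYP-D3/TZVP in the gas phase (above the reactant as the data set optimised it on its own) came out 24.2 kcal/mol too low. On the new bond: the blind forecast of 1.98 Å for N9-C4 at the transition state came out 0.12 Å too short, which counts as a hit. On the breaking bond: the forecast of 2.05 Å for C4-C8 came out 0.27 Å too short. On the position of the saddle point: the blind forecast that the transition state would be central holds: this is a central transition state.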